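`C[C:2]#[N+:1][CH-:8][C:5](C(F)(F)F)=[CH2:3]>>C[C:2]1=[N:1][CH:8]=[C:5](C(F)(F)F)[CH2:3]1`

`C[Si](C)(C)[C:5](=[CH2:3])[CH-:8][N+:1]#[C:2]C>>C[Si](C)(C)[C:5]1=[CH:8][N:1]=[C:2](C)[CH2:3]1`

The two reactions shown share their class: either one, taken from left to right as drawn, is a 1,5-electrocyclisation of a C-vinyl nitrile ylide.

The trifluoromethyl member and the trimethylsilyl member share one chain of reacting atoms, C3, C5, C8, N1 and C2, and in each a methyl group stands on C2. On the left-hand side of either reaction stands an open chain: C3 is a methylene end, joined by a double bond to C5; C5 is joined to C8, a carbon with one hydrogen and a formal negative charge; C8 is joined to N1, which carries a formal positive charge and a triple bond to C2. On the right-hand side stands a five-membered ring of these same atoms, with both formal charges gone. One bond is new on the right-hand side, C2-C3, and it closes the ring. C2-N1 drops to a double bond, C5-C3 drops to a single bond, and C8-C5 rises to a double bond. The one group that is changed is the substituent on C5: a trifluoromethyl group in the trifluoromethyl member, a trimethylsilyl group in the trimethylsilyl member. On each side of each reaction that group sits directly on C5, an atom whose bonds change.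

Reactants and products keep the structures optimised at B3LYP-D3(BJ)/def2-SVP, at whichever level their energy is computed; what is compared throughout is the electronic reaction energy in the gas phase; for both members the reaction energy is taken between the reactant and the product, each at its lowest located minimum, right-hand side less left-hand side; a difference of 1.0 kcal/mol or less is too close to call; above that, the lower reaction energy is the more negative or less positive one.

At B3LYP/def2-SVP the reaction energy of the trifluoromethyl member is -41.9 kcal/mol and that of the trimethylsilyl member -43.3 kcal/mol: a difference of 1.4 kcal/mol, and the trimethylsilyl member lies lower.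

The trifluoromethyl member's reaction energy at B3LYP-D3(BJ)/def2-SVP amounts to -42.5 kcal/mol, the trimethylsilyl member's to -42.3 kcal/mol, 0.2 kcal/mol from each other: no lower member is named.

Subtracting the trifluoromethyl member's reaction energy from the trimethylsilyl member's gives the energy of a formal exchange: the trimethylsilyl member's reaction forwards, the trifluoromethyl member's backwards.

On going from B3LYP/def2-SVP to B3LYP-D3(BJ)/def2-SVP the reaction energy of the trifluoromethyl member shifts by -0.6 kcal/mol, the one of the trimethylsilyl member by +1.0 kcal/mol; that takes the difference from -1.4 kcal/mol to +0.2 kcal/mol: a change of 1.6 kcal/mol.

The count for this class covers 112 pairs built from 98 reactions: by size, reaction energies shift by 0.9 kcal/mol in the median and differences change by 0.5 kcal/mol; eight in ten differences change by no more than 1.0 kcal/mol; 85 pairs can be ranked at B3LYP/def2-SVP, and at B3LYP-D3(BJ)/def2-SVP the ranking is unchanged in 77, reversed in none and lost, as too close, in 8; that count includes this pair.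

Looking ahead to the next pair of this class, carry the difference at B3LYP/def2-SVP over unchanged; eight times out of ten the difference at B3LYP-D3(BJ)/def2-SVP lies within 1.0 kcal/mol of that; in 77 of the 85 ranked pairs the lower member stays the same; one reaction energy alone shifts by 0.9 kcal/mol in the median, more than the 0.5 kcal/mol of a difference but short of double; the counts compare one setting with the other and give no verdict on either level.

For this pair the rule is off by 1.6 kcal/mol, a miss outside the 1.0 kcal/mol that covers eight pairs in ten; the trimethylsilyl member lies lower at B3LYP/def2-SVP, while at B3LYP-D3(BJ)/def2-SVP no lower member can be named.

How often such an estimate holds was counted on some computed cases of the class; for further cases it may hold less often.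

B3LYP-D3(BJ)/def2-SVP puts the reaction energies too high: on the same geometries ωB97M-V/def2-TZVP gives -52.3 kcal/mol for the trifluoromethyl member and -52.1 kcal/mol for the trimethylsilyl member.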